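Let us read the board from left to right: `CC(C)/[CH:3]=[S+:8]/[O-:4].CS[C:5](C)=[CH2:9]>>CS[C@:5]1(C)[O:4][S:8][C@H:3](C(C)C)[CH2:9]1`. C3 carries an isopropyl group and one hydrogen and is double-bonded to S8, which bears O4; the drawing puts a formal positive charge on S8 and a formal negative charge on O4. In the right-hand molecule, C5 carries a methyl group and a methylthio group, and it is double-bonded to C9, a methylene end. As drawn, from left to right, this step is a 1,3-dipolar cycloaddition of a sulfine (a thiocarbonyl oxide) to an alkene. This sulfine has two forms, and this step starts from the one with the larger group on carbon across from the oxygen; its barrier and reaction energy count from that form alone. Partner A is `CC(C)/[CH:3]=[S+:8]/[O-:4]`, which bears C3, O4 and S8, and partner B is `[CH2:9]=[C:5](C)SC`, which bears C5 and C9.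

Two bonds form, C3-C9 and O4-C5. The new carbon-carbon bond joins the isopropyl-bearing carbon to the methylene end, and the new carbon-oxygen bond reaches the carbon with the two groups. C3-S8 drops to a single bond, C9-C5 drops to a single bond, and a five-membered ring closes through C5, O4, S8, C3 and C9. Now the open questions. Do both new bonds form in step, or does one start first? Where on the path does the saddle point sit? What does it cost to bend each partner into shape, and how high is the climb?

We begin with the geometry. At the transition state the reacting atoms form a ring of five atoms, and its shape is exo. Endo and exo go by the alkene's methyl group here, and not by its thioether group. The optimised structure has C3-C9 at 2.05 Å and O4-C5 at 2.63 Å at the transition state. For comparison, the path ends with C3-C9 at 1.55 Å at the product end of the path and O4-C5 at 1.42 Å.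

How far has each bond come? The bond orders are of Wiberg's kind, in the IAO basis and the charges are IAO charges. At the saddle point we read a bond order of 0.49 for C3-C9 at the transition state and a bond order of 0.16 for O4-C5. C3-C9 has covered 48% of the way to its product bond order, and O4-C5 has covered 17% of the way to its product bond order. As for the sequence, along the path C3-C9 changes before O4-C5. The bonds of the starting molecules stand at a bond order of 1.25 for C3-S8 at the transition state, a bond order of 1.44 for C9-C5 and a bond order of 1.13 for S8-O4.

Where does that place the saddle point? On average the two forming bonds stand at 33% of their change in bond order, and the saddle point is early. Is there an intermediate stop along the way? In the calculation, the path runs in one stage.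

What is moving at this point? The structure has a single imaginary frequency of 389i cm-1. C3-C9 makes up 89% of the stretching of the two forming bonds in the imaginary mode, and O4-C5 makes up 11% of the stretching of the two forming bonds in the imaginary mode.

Now we turn to energies. Unless something else is named, barriers are counted from the separated molecules and given in enthalpy, in the gas phase, at B3LYP-D3(BJ)/def2-SVP. Which pairing of frontier orbitals lies closer? Setting both side by side, the gap from the HOMO of partner A to the LUMO of partner B, 6.8 eV, is larger than the gap from the HOMO of partner B to the LUMO of partner A, 3.9 eV. What does the bending cost? Here the electronic distortion energy of partner A at B3LYP-D3(BJ)/def2-SVP in the gas phase, 15.0 kcal/mol, is larger than that of partner B, 9.0 kcal/mol. Set against that cost is an electronic interaction energy of -24.9 kcal/mol between the two distorted partners at the transition state at B3LYP-D3(BJ)/def2-SVP in the gas phase.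

How high is the climb, then? The calculation gives a barrier of 0.0 kcal/mol at B3LYP-D3(BJ)/def2-SVP in the gas phase, in enthalpy, above the separated molecules. Beside it stands a barrier of 10.8 kcal/mol at B3LYP-D3(BJ)/def2-SVP in the gas phase, in enthalpy, above the complex of the two partners. The depth of the complex is no sharp number here: in a double-zeta basis close partners borrow each other's basis functions, and that lowers both the complex and the transition state by a few kcal/mol against the separated molecules. Where does the step end? The path closes with a reaction energy of -43.9 kcal/mol at B3LYP-D3(BJ)/def2-SVP in the gas phase, in enthalpy, between the separate, relaxed molecules of the two sides. Oxidised sulfur needs a larger basis than def2-SVP. For steps of this kind the more reliable ωB97M-V/def2-TZVP puts the reaction energy about 8 kcal/mol higher than B3LYP-D3(BJ)/def2-SVP does, which would make it about -36 kcal/mol in enthalpy for this step. On the same geometries ωB97M-V/def2-TZVP puts this step's barrier above the complex of the two partners 6.2 kcal/mol higher than B3LYP-D3(BJ)/def2-SVP does.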